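`CC[C:6](=O)[N:3](C)/[CH:5]=[N:1]/C1CC1`

What happens to this acyl migration when the group on N1 is cyclopropyl in place of tert-butyl?

The single change is that one group on N1, and the rest of the molecule stays as it is. The cyclopropyl member runs as `CC[C:6](=O)[N:3](C)/[CH:5]=[N:1]/C1CC1>>CC[C:6](=O)[N:1](C1CC1)/[CH:5]=[N:3]/C`. The tert-butyl member starts from `CC[C:6](=O)[N:3](C)/[CH:5]=[N:1]/C(C)(C)C` and ends with the tert-butyl group on N1 in the same way.

Now read the drawing. The acyl carbon C6 starts on N3, which also carries a methyl group. C5, with its one hydrogen, links N3 to N1, and N1 carries the group that we vary. In the product, C6 stands on N1. Therefore C6-N1 forms and C6-N3 breaks. Meanwhile N3-C5 rises to a double bond and C5-N1 drops to a single bond. The varied group is attached directly to an atom that gains a bond, and that position raises some questions. How high is the barrier in each member? How long are the two bonds at each transition state, and which of them has come further? Where does each member end?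

Take the energy to begin with. The level is ωB97M-V/def2-TZVP//B3LYP-D3(BJ)/def2-SVP in the gas phase, the energies are given in electronic energy and a barrier is counted from the reactant at its lowest located minimum, unless something else is named. In the calculation, going from the tert-butyl member to the cyclopropyl member raises the barrier in electronic energy above the reactant at its lowest located minimum at ωB97M-V/def2-TZVP//B3LYP-D3(BJ)/def2-SVP in the gas phase by 2.2 kcal/mol, from 39.5 kcal/mol to 41.7 kcal/mol.

Next, look at the two transition states, and here a word on terms helps: the bond orders are of Wiberg's kind, in the IAO basis, at B3LYP-D3(BJ)/def2-SVP. Start from the changed atom, N1, and its new bond, C6-N1. In the computed structures, the two members are about the same in the C6-N1 distance, the share of its change in bond order that C6-N1 has made and the share of its change in bond order that C6-N3 has made, all at the transition state.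

What about the breaking bond, C6-N3? Here the optimised structures give C6-N3 at the transition state of the cyclopropyl member, 1.72 Å, is longer than that bond at the transition state of the tert-butyl member, 1.68 Å.

Now stay inside each member and set its two bonds side by side. C6-N1 at the transition state of the tert-butyl member, 1.79 Å, is longer than C6-N3, 1.68 Å. C6-N1 at the transition state of the cyclopropyl member, 1.76 Å, is longer than C6-N3, 1.72 Å.

Which bond has come further in each one? C6-N1 and C6-N3 are about equally far along at the transition state of the tert-butyl member, and C6-N1 and C6-N3 are about equally far along at the transition state of the cyclopropyl member. As for the place of the saddle point along the path, the transition state is central in both members.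

Where does the step end? For the two products, the reaction energy in electronic energy between the reactant and the product, each at its lowest located minimum at ωB97M-V/def2-TZVP//B3LYP-D3(BJ)/def2-SVP in the gas phase for the tert-butyl member, 9.3 kcal/mol, is higher than that for the cyclopropyl member, 3.0 kcal/mol.

To close, put the first pair of barriers next to a second pair from the calculation: the barrier in electronic energy above the reactant at its lowest located minimum at B3LYP-D3(BJ)/def2-SVP in the gas phase for the cyclopropyl member, 41.8 kcal/mol, is higher than that for the tert-butyl member, 38.6 kcal/mol.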